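`CC(C)[C:2]([C-:4](C#N)[N+:3](C1CC1)=[CH2:8])=[O:1]`

Which bonds have to be made and broken? C8-O1 has to be made, and no bond has to be broken outright, in `CC(C)[C:2]([C-:4](C#N)[N+:3](C1CC1)=[CH2:8])=[O:1]>>CC(C)[C:2]1=[C:4](C#N)[N:3](C2CC2)[CH2:8][O:1]1`. The step drawn here, read from left to right, is a ring closure of an acyl azomethine ylide to a 4-oxazoline. Read the left side with me. N3 carries the positive charge and C4 the negative one; C8 is a methylene end on N3, and O1 is the carbonyl oxygen on C2, which also holds the isopropyl group. C4 holds the cyano group and N3 the cyclopropyl group. What has to happen on the way to the right side? O1 closes onto C8, and the product has a five-membered ring of C2, C4, N3, C8 and O1. Then N3-C8 drops to a single bond, C2-O1 drops to a single bond, and C4-C2 rises to a double bond.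

Now to the calculation. The saddle point and the minima on both sides were optimised at B3LYP-D3(BJ)/def2-SVP in gas phase, and every other level you meet today is a single point on those geometries. Two questions are open. How high is the barrier to this ring closure, and how far does that number differ from one level to another? One convention for all that comes: unless the sentence names something else, read every energy as electronic energy at B3LYP-D3(BJ)/def2-SVP in the gas phase and every barrier as measured from the reactant at its lowest located minimum.

Begin with the shifts, each counted from the geometry's own level. What does a new basis set do with the functional kept? From B3LYP-D3(BJ)/def2-SVP to B3LYP-D3(BJ)/def2-TZVP//B3LYP-D3(BJ)/def2-SVP the barrier, counted from the reactant at its lowest located minimum, moves by 0.0 kcal/mol: the two values count as about the same; both barriers are in electronic energy in the gas phase. And with functional and basis set both changed? From B3LYP-D3(BJ)/def2-SVP to M06-2X/6-311+G(d,p)//B3LYP-D3(BJ)/def2-SVP the barrier, counted from the reactant at its lowest located minimum, rises by 1.1 kcal/mol; both barriers are in electronic energy in the gas phase. Now take a third functional, with the basis set of the first shift. From B3LYP-D3(BJ)/def2-SVP to PBE0-D3(BJ)/def2-TZVP//B3LYP-D3(BJ)/def2-SVP the barrier, counted from the reactant at its lowest located minimum, falls by 1.2 kcal/mol; both barriers are in electronic energy in the gas phase.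

With the shifts in hand, you can turn to the barriers themselves, level by level in that order. The reference for all the shifts is a 10.3 kcal/mol barrier at B3LYP-D3(BJ)/def2-SVP in the gas phase, in electronic energy, above the reactant at its lowest located minimum. Keep the functional and change the basis set, and the ring closure shows a 10.3 kcal/mol barrier at B3LYP-D3(BJ)/def2-TZVP//B3LYP-D3(BJ)/def2-SVP in the gas phase, in electronic energy, above the reactant at its lowest located minimum. The next pair of levels, one functional on two basis sets, shows an 11.4 kcal/mol barrier at M06-2X/6-311+G(d,p)//B3LYP-D3(BJ)/def2-SVP in the gas phase, in electronic energy, above the reactant at its lowest located minimum and an 11.3 kcal/mol barrier at M06-2X/6-31G(d)//B3LYP-D3(BJ)/def2-SVP in the gas phase, in electronic energy, above the reactant at its lowest located minimum. The last level in the row carries a 9.1 kcal/mol barrier at PBE0-D3(BJ)/def2-TZVP//B3LYP-D3(BJ)/def2-SVP in the gas phase, in electronic energy, above the reactant at its lowest located minimum.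

Now the product side: what separates `C=[N+]([C-](C#N)C(=O)C(C)C)C1CC1` from `CC(C)C1=C(C#N)N(C2CC2)CO1`? The reference value here is a -4.4 kcal/mol reaction energy at B3LYP-D3(BJ)/def2-SVP in the gas phase, in electronic energy, between the reactant and the product, each at its lowest located minimum. The next level has a -3.9 kcal/mol reaction energy at B3LYP-D3(BJ)/def2-TZVP//B3LYP-D3(BJ)/def2-SVP in the gas phase, in electronic energy, between the reactant and the product, each at its lowest located minimum. The pair after that has a -9.0 kcal/mol reaction energy at M06-2X/6-311+G(d,p)//B3LYP-D3(BJ)/def2-SVP in the gas phase, in electronic energy, between the reactant and the product, each at its lowest located minimum and a -10.6 kcal/mol reaction energy at M06-2X/6-31G(d)//B3LYP-D3(BJ)/def2-SVP in the gas phase, in electronic energy, between the reactant and the product, each at its lowest located minimum. Closing the row is a -8.9 kcal/mol reaction energy at PBE0-D3(BJ)/def2-TZVP//B3LYP-D3(BJ)/def2-SVP in the gas phase, in electronic energy, between the reactant and the product, each at its lowest located minimum.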